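`C[C@:4](O)([CH2:8][O:6]O)[CH2:2]N`

Nothing here goes on trust, so start with the atoms. C8-C2 and C4-O6 have to form. C4-C2 and C8-O6 have to break. The reaction as drawn is `C[C@:4](O)([CH2:8][O:6]O)[CH2:2]N>>C[C@:4](O)([O:6]O)[CH2:8][CH2:2]N`.

In the reactant C4 carries a methyl group, a hydroxyl group, C2 with its amino group, and C8, whose oxygen O6 is joined to a second oxygen that ends in hydrogen. In the product C4 still carries the methyl and hydroxyl groups, but now O6 is bonded to it, and C8 stands between C4 and C2. Read off the drawing, C2 and O6 trade places across the pair C4 and C8: C2 moves from C4 to C8, and O6 moves from C8 to C4. The atoms that react are C4, C2, C8 and O6, and at the transition state they make up a ring of four atoms.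

Two conventions apply to every number below. Unless something else is named, an energy here is an electronic energy at B3LYP-D3(BJ)/def2-SVP in the gas phase, and a barrier is counted from the minimum at the reactant end of the path. By bond order is meant the Wiberg bond order in the IAO basis, by charge the IAO charge.

So where in the stretch does that saddle point stand? The transition state lies at 42% of the stretch of the path in which the bonds change.

And what does it cost to reach it? The calculation finds a barrier in electronic energy above the minimum at the reactant end of the path at B3LYP-D3(BJ)/def2-SVP in the gas phase that comes to 89.5 kcal/mol. Beside it stands a barrier in electronic energy above the minimum at the reactant end of the path at ωB97M-V/def2-TZVP//B3LYP-D3(BJ)/def2-SVP in the gas phase that comes to 95.3 kcal/mol.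

How much of the bond change has been made at that saddle point, taken over all four bonds? The four forming and breaking bonds have made 50% of their change in bond order at the transition state, on average: by that measure (under 40% early, over 60% late) it is central; where it lies on the way, in per cent of the stretch, is another measure.

Take C4-C2 and C8-O6, the pair that has to break. How do those two compare there? C4-C2 and C8-O6 are about equally far along at the transition state.

And C4-O6, one of the forming bonds: where does it stand against them? At the transition state, C4-C2 is further along than C4-O6, and at the transition state, C8-O6 is further along than C4-O6.

Do the bonds change together or one after the other? Along the path C4-C2 changes before C4-O6, and along the path C8-O6 changes before C4-O6. The path has a single stage.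

Now the breaking pair once more. What remains of C4-C2 and C8-O6 further along? At 51% of the stretch of the path in which the bonds change the electronic energy at B3LYP-D3(BJ)/def2-SVP in the gas phase is 83.5 kcal/mol above the minimum at the reactant end of the path, with C8-C2 at 2.03 Å (bond order 0.57), C4-O6 at 2.32 Å (0.27), C4-C2 at 2.41 Å (0.08), C8-O6 at 2.21 Å (0.09).

Next, C8-C2 and C4-O6, the pair that has to form. How do these two stand further on still? At 97% of that stretch the energy is 18.3 kcal/mol, with C8-C2 at 1.54 Å (bond order 0.98), C4-O6 at 1.77 Å (0.72), C4-C2 at 2.55 Å (0.01), C8-O6 at 2.46 Å (0.01).

At 97% of that stretch the path is not yet at its end: the energy there lies 24.4 kcal/mol above the minimum at the product end of the path. The calculation gives a reaction energy in electronic energy between the minima at the two ends of the path at B3LYP-D3(BJ)/def2-SVP in the gas phase that comes to -6.1 kcal/mol.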